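Start with what hangs on the ring. One ring carbon carries an isobutyl group, the other ring carbon carries a carbonyl oxygen, and those two groups are all the ring bears. The molecule is `CC(C)Cc1nsc(=O)o1`, a five-membered ring with two carbons, a nitrogen, a sulfur and an oxygen in it. With labels on the reacting atoms it reads `CC(C)C[c:1]1[n:6][s:3][c:2](=O)[o:7]1`. C1 holds the isobutyl group through a methylene carbon, and the branch with its two methyl groups stands on that methylene, clear of the ring. C2 holds the carbonyl oxygen, which carries no label. N6, S3 and O7 carry nothing beyond their ring neighbours. The ring runs C1, N6, S3, C2, O7 and back to C1. So C1 stands between N6 and O7, and C2 stands between S3 and O7.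

The whole step as drawn is `CC(C)C[c:1]1[n:6][s:3][c:2](=O)[o:7]1>>CC(C)C[C:1]#[N+:6][S-:3].O=[C:2]=[O:7]`. The step drawn here, read from left to right, is a loss of carbon dioxide from a 1,3,4-oxathiazol-2-one to a nitrile sulfide.

Now read the two sides against each other, atom by atom. Two bonds break, C1-O7 and S3-C2. The ring is cut at two places, so one molecule goes in and two come out, with no other reagent on either side. One fragment takes C2, its carbonyl oxygen and O7. In it, C2-O7 rises to a double bond, and C2 ends up with a double bond to each oxygen: that is carbon dioxide, `O=C=O`. The other fragment keeps C1, N6 and S3, and it is `CC(C)C[C:1]#[N+:6][S-:3]`. In it, C1-N6 rises to a triple bond. The isobutyl group stays on C1, and the carbon-nitrogen-sulfur chain now ends at S3. The reactant as drawn has no formal charges. The product as drawn has a formal plus charge on N6 and a formal minus charge on S3. The nitrogen-sulfur link is drawn single on both sides.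

The calculation followed a path from the saddle point down to both ends. How far have C1-O7 and S3-C2 come at that saddle point, and where does this step stand among others of its kind?

Energies are electronic, at B3LYP-D3(BJ)/def2-SVP in the gas phase, counted from the minimum at the reactant end of the path; how far a bond has come means the share made of its change in Wiberg bond order between the path's two ends. 32.2 kcal/mol is the barrier, +8.9 kcal/mol the reaction energy. The saddle point in numbers: C1-O7 2.05 Å (bond order 0.26) and S3-C2 2.19 Å (bond order 0.53). 62%: so far, on the mean, the two breaking bonds have come at the saddle point; over 201 steps of the class, computed alike, the median is 62%, and the middle eight tenths run from 61% to 63%: this step lies at that median. These steps split at their median reaction energy, +8.4 kcal/mol: the less uphill half has its saddle points at a median of 62%, the other half at 62%: within a point of each other: in this class the two halves do not part; this step is of the more uphill half. Its class beside two others computed alike, in the order of their median reaction energies; each gives that median and the median of how far the bonds have come at the saddle points: a 1,3-dipolar cycloaddition of a sulfine (a thiocarbonyl oxide) to an alkyne, 633 steps: -56.9 kcal/mol, 30%; a hetero-Diels-Alder reaction of a diene with a heterodienophile, 617 steps: -15.4 kcal/mol, 43%; this step's class, 201 steps: +8.4 kcal/mol, 62%. In 100 of every 100 steps of this step's class the bond that stands in C1-O7's place is further along at the saddle point than the one in S3-C2's, in 0 the other way round; in 0 the two are level or no call can be made; in this step C1-O7 is the further along. In this step's class the bonds have come within one point of the class's median in eight of ten or more of the steps: so much to allow for on a next step of the class. At the more reliable ωB97M-V/def2-TZVP the median reaction energy for this step's class would be about +17 kcal/mol in place of +8.4 kcal/mol. At ωB97M-V/def2-TZVP the median reaction energy for the 1,3-dipolar cycloaddition of a sulfine to an alkyne would be about -49 kcal/mol in place of -56.9 kcal/mol.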